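`C=CC[N:5]=[N+:8]=[N-:6].c1coc([C:9]#[CH:4])n1>>C=CC[n:5]1[n:8][n:6][c:9](-c2ncco2)[cH:4]1`

`C=CC[N:5]=[N+:8]=[N-:6].FC(F)[C:9]#[CH:4]>>C=CC[n:5]1[n:8][n:6][c:9](C(F)F)[cH:4]1`

The two reactions shown share their class: either one, taken from left to right as drawn, is a 1,3-dipolar cycloaddition of an azide to an alkyne.

Common to the oxazol-2-yl member and the difluoromethyl member is the azide on the left-hand side, allyl azide, with its chain of three nitrogens N5, N8 and N6: N5 carries the allyl group, while N8 and N6 carry the formal positive and negative charges. Also common is the alkyne unit C4-C9 of the second molecule, in which C4 bears hydrogen. On the right-hand side each member has one molecule, a triazole: a five-membered ring of N5, N8, N6, C9 and C4, free of formal charges. Two bonds stand there that the left-hand side lacks: N5-C4 and N6-C9. No link between two atoms is gone from the drawing. C4-C9, a triple bond on the left-hand side, is a ring bond on the right-hand side, and N5-N8 and N8-N6, double bonds on the left-hand side, are ring bonds as well. The changed group is the substituent on C9: an oxazol-2-yl ring in the oxazol-2-yl member, a difluoromethyl group in the difluoromethyl member. On the left-hand side it is bonded directly to C9, an alkyne carbon and one of the atoms whose bonds change; on the right-hand side it stands on C9 as a ring carbon.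

The reaction energies compared are electronic ones, for the gas phase; one definition serves both members: right-hand side less left-hand side, taken between the separate, relaxed molecules of the two sides; two reaction energies within 1.0 kcal/mol of each other are too close to call; otherwise the more negative one is named as the lower; at neither level is a structure relaxed again: reactants and products stand as optimised at B3LYP-D3(BJ)/def2-SVP. At B3LYP-D3(BJ)/def2-SVP the reaction energy of the oxazol-2-yl member is -78.3 kcal/mol and that of the difluoromethyl member -80.1 kcal/mol; the two differ by 1.8 kcal/mol, with the difluoromethyl member the lower. At ωB97M-V/def2-TZVP, -78.9 kcal/mol is computed as the reaction energy of the oxazol-2-yl member, -80.1 kcal/mol as that of the difluoromethyl member; the difluoromethyl member's reaction energy is the lower of the two, by 1.2 kcal/mol. On paper, the difluoromethyl member's reaction forwards and the oxazol-2-yl member's backwards add up to an exchange, whose energy is the difluoromethyl member's reaction energy less the oxazol-2-yl member's. The shifts from B3LYP-D3(BJ)/def2-SVP to ωB97M-V/def2-TZVP are -0.6 kcal/mol (the oxazol-2-yl member) and 0.0 kcal/mol (the difluoromethyl member): the difference goes from -1.8 kcal/mol to -1.2 kcal/mol, a change of 0.6 kcal/mol. From 327 reactions of this class 420 pairs were formed and counted: this change of level shifts a reaction energy by 0.6 kcal/mol and the difference within a pair by 0.4 kcal/mol, median sizes; in eight pairs out of ten the difference changes by at most 0.8 kcal/mol; a lower member is named at B3LYP-D3(BJ)/def2-SVP in 264 pairs; at ωB97M-V/def2-TZVP that member stays lower in 237, gives way in none, and the call is too close in 27; that count includes this pair. For one more pair from the class, carry the difference at B3LYP-D3(BJ)/def2-SVP over unchanged; eight times out of ten the difference at ωB97M-V/def2-TZVP lies within 0.8 kcal/mol of that; in 237 of the 264 ranked pairs the lower member stays the same; single reaction energies are shifted more, but less than twice as much: 0.6 kcal/mol against 0.4 kcal/mol in the median; the accuracy of either level is not what these counts test. In this pair the difference changes by 0.6 kcal/mol, within the rule's 0.8 kcal/mol; and the difluoromethyl member keeps the lower reaction energy from B3LYP-D3(BJ)/def2-SVP to ωB97M-V/def2-TZVP.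

How often such an estimate holds was counted on some computed cases of the class; for further cases it may hold less often.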